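Which bonds change between the labelled atoms in the step `C/[CH:4]=[C:7](\C)[C:1](=O)[CH:6]=O>>C[C@@H:4]1[C:1](=O)[C@@:7]1(C)[CH:6]=O`, and what barrier does the calculation give it? As drawn, C4 and C7 are the two ends of a carbon-carbon double bond. C4 carries a methyl group and a hydrogen; C7 carries a methyl group and the ketone carbon C1. C1 bears its oxygen as a carbonyl group and is bonded directly to C6, the carbon of an aldehyde group, which carries a hydrogen and its own oxygen. The reactant is an open chain in which the double bond stands next to two adjacent carbonyl groups. Its class: steps of two public data sets, computed anew, in which bonds between the same elements form, break and change their order in the same pattern.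

Reactant and product are isomers: one molecule rearranges in this step. Two bonds form and one breaks. C1-C6, the bond between the two carbonyl carbons, breaks. C1-C4 forms and joins the ketone carbon to the alkene carbon that carries the hydrogen. C7-C6 forms and joins the aldehyde carbon to the alkene carbon that carries the ketone carbon. C7-C4 drops to a single bond. The bond between the ketone carbon and C7 stands on both sides of the arrow, as do both carbon-oxygen double bonds, and C6 keeps its hydrogen.

The product is a cyclopropanone, and its three-membered ring of C1, C4 and C7 is what is new. C1 is now the ring's carbonyl carbon, bonded to C4 and C7. C4 now bears its methyl group and hydrogen within the ring, and C7 bears its methyl group and the aldehyde group built on C6. Both C4 and C7 are drawn as stereocentres.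

Geometries from B3LYP-D3(BJ)/def2-SVP; on them electronic energies in the gas phase, barriers from the minimum at the reactant end of the path. This step's barrier is 83.4 kcal/mol at M06-2X/def2-TZVP and 84.6 kcal/mol at ωB97M-V/def2-TZVP: it moves by +1.2 kcal/mol. The class's own record, 256 steps computed alike: a median move of +0.8 kcal/mol, eight of ten from -0.4 kcal/mol to +2.1 kcal/mol: this step lies inside that span. The barrier at M06-2X/def2-TZVP with the class's median added came within 1.3 kcal/mol of the barrier at ωB97M-V/def2-TZVP in eight of ten or more of these steps: allow for as much on a next step of the class. This step's own sum, 84.2 kcal/mol, misses its barrier at ωB97M-V/def2-TZVP by 0.4 kcal/mol: within the allowance; taken as it is, the barrier at M06-2X/def2-TZVP misses that at ωB97M-V/def2-TZVP by 1.2 kcal/mol; this step is itself among the 256 steps counted.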